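The trifluoromethyl member is drawn as `CO[C:7]([O:4][C@H:3](C(F)(F)F)[CH:8]=[CH2:1])=[CH2:9]>>CO[C:7](=[O:4])[CH2:9][CH2:1]/[CH:8]=[CH:3]/C(F)(F)F`, and the cyano member as `CO[C:7]([O:4][C@H:3](C#N)[CH:8]=[CH2:1])=[CH2:9]>>CO[C:7](=[O:4])[CH2:9][CH2:1]/[CH:8]=[CH:3]/C#N`.

The pair shown is made of two reactions of a single class: from left to right as drawn, a Claisen-type [3,3]-sigmatropic rearrangement of an allyl vinyl or allyl aryl ether, sulfide or amine each time.

Both members share a chain of six atoms on the left-hand side, C1, C8, C3, O4, C7 and C9, and the same labels mark these atoms on both sides of each reaction. That left-hand side is an open-chain ether: O4 joins C3 to C7, C7 carries a methoxy group and a double bond to the methylene end C9, and C3 carries a vinyl unit, with C8 double-bonded to the methylene end C1. The right-hand side is also an open chain, with an ester group at one end, where O4 is the carbonyl oxygen on C7, and an alkene at the other, between C8 and C3. The bond C9-C1 is new on the right-hand side, and O4-C3 is gone. C7-O4 and C3-C8 rise to double bonds; C9-C7 and C8-C1 drop to single bonds. One group differs between the members: C3 bears a trifluoromethyl group in the trifluoromethyl member and a cyano group in the cyano member. On the left-hand side this group stands on an atom whose bonds change, next to O4 and C8. On the right-hand side it stands on that same atom, C3, now one end of the alkene and two bonds from C1.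

Reactants and products keep their gas-phase structures, and the solvent model is applied to these in a single-point calculation; right-hand side less left-hand side, taken between the reactant and the product, each at its lowest located minimum: that is either member's reaction energy; the four reaction energies are electronic energies, computed at B3LYP-D3(BJ)/def2-SVP; lower means more negative or less positive, and a lower member is named only where the two differ by more than 1.0 kcal/mol.

Taken in the gas phase, the reaction energy is -38.8 kcal/mol in the trifluoromethyl member's case and -44.3 kcal/mol in the cyano member's; the difference comes to 5.5 kcal/mol, and the lower value belongs to the cyano member.

In a conductor-like polarizable continuum model of acetonitrile the reaction energy of the trifluoromethyl member is -40.1 kcal/mol and that of the cyano member -46.4 kcal/mol: the cyano member is lower in reaction energy by 6.3 kcal/mol.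

On paper, the cyano member's reaction forwards and the trifluoromethyl member's backwards add up to an exchange, whose energy is the cyano member's reaction energy less the trifluoromethyl member's.

The step from the gas phase to the conductor-like model of acetonitrile changes the reaction energy of the trifluoromethyl member by -1.3 kcal/mol and that of the cyano member by -2.1 kcal/mol: the difference goes from -5.5 kcal/mol to -6.3 kcal/mol, a change of 0.8 kcal/mol.

In this class, where 1,477 pairs of 1,515 reactions are counted, one reaction energy shifts by 1.1 kcal/mol and a pair's difference by 0.5 kcal/mol (median sizes); in eight pairs out of ten the difference changes by 1.1 kcal/mol at most; a lower member can be named in the gas phase in 1,083 pairs: in the conductor-like model of acetonitrile the same member is lower in 952, the other in none, and the call is too close in 131; this pair is part of that count.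

For one more pair from the class, carry the difference in the gas phase over unchanged; eight times out of ten the difference in the conductor-like model of acetonitrile lies within 1.1 kcal/mol of that; of the 1,083 ranked pairs the ranking survives in 952; one reaction energy alone shifts by 1.1 kcal/mol in the median, at least double the 0.5 kcal/mol of a difference; whether the continuum model is right in itself, these counts do not say.

Carried over unchanged, this pair's difference would be off by 0.8 kcal/mol, within the 1.1 kcal/mol allowed; in the gas phase as in the conductor-like model of acetonitrile, the lower reaction energy belongs to the cyano member.

How often such an estimate holds was counted on some computed cases of the class; for further cases it may hold less often.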